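`CC[C:5]1([O:3][CH:8]=O)C[CH:9]1C`

The bonds to be made and broken lie among the labelled atoms C5, O3, C8 and C9 of `CC[C:5]1([O:3][CH:8]=O)C[CH:9]1C>>CC[C:5](C[CH:9](C)[CH:8]=O)=[O:3]`. This step is classed by the bonds that change in it: a carbon-carbon bond forms, a carbon-carbon bond breaks, a carbon-oxygen bond breaks and a carbon-oxygen single bond becomes a double bond; the other members are steps that start from one molecule, taken from two public data sets and computed anew, that share this pattern. Membership goes by the changing bonds and by which of them share an atom, not by what else the molecule bears; the largest member has 10 non-hydrogen atoms. The reactant is a formate ester of a tertiary cyclopropanol, and its three-membered ring consists of C5, C9 and one methylene carbon. C5 is the ring carbon that carries the ester oxygen O3 and an ethyl group. C9, the neighbouring ring carbon, carries a methyl group and one hydrogen. C8 is the formyl carbon of the ester: it bears one hydrogen and a doubly bound oxygen, and its single bond leads to O3. C9-C5 breaks, and this opens the ring. C8-O3 breaks as well, which parts the formyl carbon from the ester oxygen. C9-C8 forms, and C5-O3 rises to a double bond. At the saddle point the reacting atoms C5, O3, C8 and C9 form a ring of four atoms. The product is an open-chain dicarbonyl compound: C5 is now a ketone carbon with O3 as its carbonyl oxygen, and C8 is an aldehyde carbon attached to C9. Gas phase, electronic energies, barriers from the minimum at the reactant end of the path; the geometries come from B3LYP-D3(BJ)/def2-SVP. This step's barrier reads 65.9 kcal/mol at M06-2X/def2-TZVP and 63.8 kcal/mol at ωB97M-V/def2-TZVP, a move by -2.1 kcal/mol. Among the 107 steps of its class computed alike the median move is -1.2 kcal/mol; between -2.2 kcal/mol and 0.0 kcal/mol lie eight of ten: this step lies inside that span. For a next step computed alike expect the barrier at ωB97M-V/def2-TZVP within 1.2 kcal/mol of its barrier at M06-2X/def2-TZVP plus the class's median: eight of ten or more of the counted steps lay inside. Taken as it is, this step's barrier at M06-2X/def2-TZVP misses the one at ωB97M-V/def2-TZVP by 2.1 kcal/mol; the sum with the median, 64.7 kcal/mol, is 0.9 kcal/mol off, within the allowance. This step is one of the 107 steps counted.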